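Question: how does `[NH2+:5]=[C:2]1CC[CH:3]([O-:1])[CH2:7]C1` turn into `NC1(CCC=O)CC1`, where on the path does the transition state lie, and how high is the barrier?

Four bonds carry the change. C2-C7 forms. C7-C3 breaks. C2-N5 drops to a single bond. C3-O1 rises to a double bond. With labels the reaction is `C1C[CH:3]([O-:1])[CH2:7]C[C:2]1=[NH2+:5]>>C(C[CH:3]=[O:1])[C:2]1([NH2:5])C[CH2:7]1`.

The reactant is a six-membered carbon ring. C2 holds the positively charged nitrogen N5 through a double bond. C3, on the opposite side of the ring, holds the negatively charged oxygen O1 through a single bond. C7 is the methylene group next to C3, and one further methylene group links it to C2. A bond from C2 to C7 therefore closes a three-membered ring out of C2, C7 and that linking methylene group. When C7 is cut from C3, the six-membered ring opens. C3 is then left at the end of a chain of two methylene groups that hangs on C2, and it carries O1 as an aldehyde. N5 ends as a neutral amino group on C2, and both formal charges are gone.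

Three things are open. What does the molecule look like at the start of the stretch in which the bonds change? Where in that stretch is the transition state, and how do C2-C7 and C7-C3 stand there? How high is the barrier?

Two conventions are needed for the walk along the path. For the energies, barriers are counted from the minimum at the reactant end of the path; unless something else is named they are given in electronic energy, in the gas phase, at B3LYP-D3(BJ)/def2-SVP. For the bonds, the bond orders are of Wiberg's kind, in the IAO basis.

As to the overall form, the path runs in one stage.

Start at the reactant end and look at two things: the gap across the ring between C2 and C7, and the ring bond from C7 to C3. In the calculation, 2% into the stretch of the path in which the bonds change, the electronic energy at B3LYP-D3(BJ)/def2-SVP in the gas phase stands at 4.4 kcal/mol above the minimum at the reactant end of the path; C2-C7 is 2.33 Å long (bond order 0.07), C7-C3 is 1.62 Å long (0.86).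

Next, move on to the top of the energy profile and read the same two distances and the same two bond orders again. As for its place, the transition state lies at 33% of the stretch of the path in which the bonds change. At that point, 33% into the stretch of the path in which the bonds change, the electronic energy at B3LYP-D3(BJ)/def2-SVP in the gas phase stands at 7.4 kcal/mol above the minimum at the reactant end of the path; C2-C7 is 2.18 Å long (bond order 0.22), C7-C3 is 1.92 Å long (0.58). By that measure, judged by how far the bond changes have come, the transition state is early.

How do the two carbon-carbon bonds pace themselves over the stretch? The computed path says that C7-C3 reaches half of its change at 41% of the stretch of the path in which the bonds change, and that C2-C7 reaches half of its change at 60% of that stretch.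

What remains is the height of the climb. The optimised path has a barrier of 7.4 kcal/mol in electronic energy above the minimum at the reactant end of the path at B3LYP-D3(BJ)/def2-SVP in the gas phase. A single-point energy on the same geometries yields a barrier of 8.6 kcal/mol in electronic energy above the minimum at the reactant end of the path at ωB97M-V/def2-TZVP//B3LYP-D3(BJ)/def2-SVP in the gas phase.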